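The ring of atoms in which the bonds change can be read straight from the reaction as drawn, `O=[N+]([O-])c1ccc([C:5]#[N+:4][O-:6])cc1.CC(=O)[C:9]#[CH:2]>>CC(=O)[c:9]1[c:5](-c2ccc([N+](=O)[O-])cc2)[n:4][o:6][cH:2]1`. At the saddle point the reacting atoms form a ring of five: C5, N4 and O6 from `O=[N+]([O-])c1ccc([C:5]#[N+:4][O-:6])cc1`, C9 and C2 from `[CH:2]#[C:9]C(C)=O`. As drawn, from left to right, this step is a 1,3-dipolar cycloaddition of a nitrile oxide to an alkyne. C5 carries the nitrophenyl ring, C9 carries the acetyl group, and C2 carries a hydrogen. Two bonds form, C5-C9 and O6-C2, and the product is a five-membered ring with its nitrogen and oxygen side by side.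

The saddle point and the minima on both sides were optimised at B3LYP-D3(BJ)/def2-SVP in the gas phase. Every other level in this account is a single point on those geometries. How high is the barrier at the geometry's own level? What do the single points give for the same saddle point, and how far do the numbers differ from level to level?

Unless something else is named, barriers are counted from the separated molecules and given in electronic energy, in the gas phase, at B3LYP-D3(BJ)/def2-SVP. The optimised structures give the step a 6.5 kcal/mol barrier above the separated molecules, in electronic energy at B3LYP-D3(BJ)/def2-SVP in the gas phase. The first single point keeps the functional of the optimisation and changes the basis set. It gives a 9.1 kcal/mol barrier above the separated molecules, in electronic energy at B3LYP-D3(BJ)/def2-TZVP//B3LYP-D3(BJ)/def2-SVP in the gas phase. Next come two levels with another functional and two basis sets. The second single point brings an 11.7 kcal/mol barrier above the separated molecules, in electronic energy at M06-2X/6-311+G(d,p)//B3LYP-D3(BJ)/def2-SVP in the gas phase. The third brings a 13.6 kcal/mol barrier above the separated molecules, in electronic energy at M06-2X/def2-TZVP//B3LYP-D3(BJ)/def2-SVP in the gas phase. The last level has a third functional, on the basis set of the one before it. This single point gives a 12.8 kcal/mol barrier above the separated molecules, in electronic energy at ωB97X-D/def2-TZVP//B3LYP-D3(BJ)/def2-SVP in the gas phase.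

The other end of the path has a number of its own at each level. The geometry's own level gives a -83.8 kcal/mol reaction energy between the separate, relaxed molecules of the two sides, in electronic energy at B3LYP-D3(BJ)/def2-SVP in the gas phase. With the first single point the figure is a -76.4 kcal/mol reaction energy between the separate, relaxed molecules of the two sides, in electronic energy at B3LYP-D3(BJ)/def2-TZVP//B3LYP-D3(BJ)/def2-SVP in the gas phase. The second single point gives a -83.3 kcal/mol reaction energy between the separate, relaxed molecules of the two sides, in electronic energy at M06-2X/6-311+G(d,p)//B3LYP-D3(BJ)/def2-SVP in the gas phase. The third gives a -81.8 kcal/mol reaction energy between the separate, relaxed molecules of the two sides, in electronic energy at M06-2X/def2-TZVP//B3LYP-D3(BJ)/def2-SVP in the gas phase. The last gives a -83.0 kcal/mol reaction energy between the separate, relaxed molecules of the two sides, in electronic energy at ωB97X-D/def2-TZVP//B3LYP-D3(BJ)/def2-SVP in the gas phase.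

Now the shifts in the barrier against the geometry's own level, in the same order. For the first single point, in electronic energy in the gas phase, the change from B3LYP-D3(BJ)/def2-SVP to B3LYP-D3(BJ)/def2-TZVP//B3LYP-D3(BJ)/def2-SVP raises the barrier, counted from the separated molecules, by 2.6 kcal/mol. For the second, in electronic energy in the gas phase, the change from B3LYP-D3(BJ)/def2-SVP to M06-2X/6-311+G(d,p)//B3LYP-D3(BJ)/def2-SVP raises the barrier, counted from the separated molecules, by 5.2 kcal/mol. For the third, in electronic energy in the gas phase, the change from B3LYP-D3(BJ)/def2-SVP to M06-2X/def2-TZVP//B3LYP-D3(BJ)/def2-SVP raises the barrier, counted from the separated molecules, by 7.1 kcal/mol. For the last, in electronic energy in the gas phase, the change from B3LYP-D3(BJ)/def2-SVP to ωB97X-D/def2-TZVP//B3LYP-D3(BJ)/def2-SVP raises the barrier, counted from the separated molecules, by 6.3 kcal/mol.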